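`Br[c:8]1o[cH:5][cH:2][cH:7]1.O=C[CH:6]=[CH2:4]`

The bromofuran `Br[c:8]1[cH:7][cH:2][cH:5]o1` carries its bromine on C8, one of the two ring carbons bonded to oxygen; the other one, C5, carries a hydrogen. Its partner has a methylene end, C4, and a second alkene carbon, C6, which bears an acyl group. In the formyl member this partner is `[CH2:4]=[CH:6]C=O`, and in the trifluoroacetyl member it is `[CH2:4]=[CH:6]C(=O)C(F)(F)F`. As drawn, C8-C4 and C5-C6 form, C7-C2 rises to a double bond, and C8-C7, C2-C5 and C4-C6 each drop to a single bond.

The one change puts a trifluoromethyl group in place of the hydrogen on the carbonyl carbon. That carbonyl carbon is bonded to C6, an atom that gains a bond.

What should this change do to the barrier? The forecaster argued that the barrier would depend mostly on how strongly the dienophile pulls electron density. The forecaster reasoned that a trifluoromethyl group would make the carbonyl carbon far more electron-poor. It thought that conjugation would then drain C4 and C6 and lower the dienophile's empty orbital. The forecaster expected the trifluoroacetyl member to have the lower barrier, and it guessed a size for the gap.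

Barriers are counted from the separated molecules; unless something else is named they are given in electronic energy, in the gas phase, at ωB97M-V/def2-TZVP//B3LYP-D3(BJ)/def2-SVP. On the order of the two members, the blind forecast that the trifluoroacetyl member would have the lower barrier holds: the barrier in electronic energy above the separated molecules at ωB97M-V/def2-TZVP//B3LYP-D3(BJ)/def2-SVP in the gas phase for the formyl member, 17.6 kcal/mol, is higher than that for the trifluoroacetyl member, 12.9 kcal/mol. The blind forecast of 3.0 kcal/mol for the gap by which the trifluoroacetyl member would lie below the other, both barriers taken in electronic energy above the separated molecules at ωB97M-V/def2-TZVP//B3LYP-D3(BJ)/def2-SVP in the gas phase, came out 1.7 kcal/mol too small, which counts as a hit. Set side by side, the barrier in electronic energy above the separated molecules at ωB97M-V/def2-TZVP//B3LYP-D3(BJ)/def2-SVP in the gas phase of the trifluoroacetyl member lies 4.7 kcal/mol below that of the formyl member.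

The acyl group stands on C6. The bond to ask about next is C5-C6, together with its partner C8-C4. By bond order is meant the Wiberg bond order in the IAO basis, at B3LYP-D3(BJ)/def2-SVP.

How far has each forming bond come? At the transition state of the formyl member, C5-C6 is less advanced than C8-C4. C8-C4 is further along than C5-C6 at the transition state of the trifluoroacetyl member. Across the pair, the two members are about the same in the mean share of their change in bond order that the two forming bonds have made, the share of its change in bond order that C8-C4 has made and the share of its change in bond order that C5-C6 has made, all at the transition state.

How evenly do the two bonds change? Here the two members can be read against each other: the synchronicity at the transition state of the trifluoroacetyl member, 0.54, is smaller than that at the transition state of the formyl member, 0.63.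

Where does the step end? On the product side, the reaction energy in electronic energy between the separate, relaxed molecules of the two sides at ωB97M-V/def2-TZVP//B3LYP-D3(BJ)/def2-SVP in the gas phase for the trifluoroacetyl member, -17.4 kcal/mol, is lower than that for the formyl member, -15.2 kcal/mol.

A second pair of barriers stands beside the one already given, and the barrier in electronic energy above the separated molecules at B3LYP-D3(BJ)/def2-SVP in the gas phase for the formyl member, 12.9 kcal/mol, is higher than that for the trifluoroacetyl member, 7.7 kcal/mol.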